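`CC(C)(C)[S@@:7](=[O:4])[S:1][CH2:2]c1ccccc1`

Take the ring of five atoms in which the bonds change: H2, C2, S1, S7 and O4. You can read all five off the reaction as drawn: `CC(C)(C)[S@@:7](=[O:4])[S:1][CH2:2]c1ccccc1>>CC(C)(C)[S:7][OH:4].c1ccc([CH:2]=[S:1])cc1`. The step drawn here, read from left to right, is a syn elimination of a thiosulfinate over five centres, giving a thiocarbonyl compound and a sulfenic acid.

What do you start from? One molecule, `CC(C)(C)[S@@:7](=[O:4])[S:1][CH2:2]c1ccccc1`. Its S7 carries a tert-butyl group, is doubly bonded to O4 and is joined by a single bond to S1. Then look along the chain: S1 is bonded to C2, a methylene carbon that also bears a phenyl group, and H2 is one of the two hydrogens on that carbon. The reactant is drawn with a defined configuration at S7.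

What do you end with? Two molecules. The sulfenic acid, `CC(C)(C)[S:7][OH:4]`, contains S7, O4 and H2, and no configuration is drawn at its S7. The thiocarbonyl compound, `[S:1]=[CH:2]c1ccccc1`, contains C2 and S1, with the phenyl group on C2.

Which bond is new? H2-O4 forms, giving the acid its oxygen-hydrogen bond. Which bonds are gone? H2-C2 breaks, and S1-S7 breaks, which parts the two product molecules. What happens to the two remaining bonds of the ring? C2-S1 rises to a double bond, and S7-O4 drops to a single bond.

The class is one in which one molecule becomes two; for both reaction energies the reactant side's energy is taken off the product side's: a difference between the separate, relaxed molecules of the two sides; geometries, harmonic frequencies and energies are all computed at B3LYP-D3(BJ)/def2-SVP in the gas phase; each species counts as an ideal gas at 1 atm, 298.15 K. This step's reaction energy is 13.6 kcal/mol in electronic energy and -0.3 kcal/mol in free energy: a correction of -13.9 kcal/mol. By itself the entropy term is -12.3 kcal/mol: each of the two products has translation and rotation of its own, where the one reactant had a single share; the rest of the correction, -1.6 kcal/mol, is zero-point energy and thermal enthalpy. Leaving the class aside and counting all 8,144 computed steps in which one molecule becomes two, none larger than 24 non-hydrogen atoms, the correction has a median of -15.1 kcal/mol, and four in five lie between -17.1 kcal/mol and -13.3 kcal/mol; for a step whose class is not counted, that gives: electronic reaction energy less 15.1 kcal/mol, margin 2.0 kcal/mol. The margin is too narrow for some kinds of splitting, though, which take off about 18 kcal/mol. -14.2 kcal/mol is the median correction of 83 counted steps of this one class; four in five of them lie from -15.4 kcal/mol to -13.5 kcal/mol; the step told here stands inside that range. The reaction energy in free energy of a further step of this class is estimated by its electronic reaction energy less 14.2 kcal/mol, the margin being 1.2 kcal/mol, that range's farthest reach from its median; such a margin covers the correction alone and says nothing of how accurate either reaction energy is. Worked on this step, the rule by the count of molecules gives -1.5 kcal/mol; computed: -0.3 kcal/mol; 1.2 kcal/mol apart, inside the count's margin of 2.0 kcal/mol. The class's rule on this step: 13.6 kcal/mol less 14.2 kcal/mol gives -0.6 kcal/mol, 0.3 kcal/mol from the computed -0.3 kcal/mol, inside the class's margin of 1.2 kcal/mol; on this step the class's rule is the closer of the two. A basis as small as def2-SVP describes oxidised sulfur poorly. This step's electronic reaction energy is better taken from ωB97M-V/def2-TZVP, which on the same geometries gives +18.1 kcal/mol. In free energy that makes +4.2 kcal/mol, which is uphill, not downhill.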